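`C=CC[N:3]=[N+:6]=[N-:8].C[C:4]1=[CH:7]C1`

Two bonds have to be made, N3-C7 and N8-C4, and the drawn structures show no bond that is broken outright. That is the first thing to be sure of, so look at the partners. The azide is `C=CC[N:3]=[N+:6]=[N-:8]`: N3 carries the allyl group, N6 sits in the middle with the positive formal charge, and N8 is the terminal nitrogen with the negative one. The other partner is `C[C:4]1=[CH:7]C1`, a three-membered ring whose double bond joins C4, which bears the methyl group, to C7, which bears a hydrogen. In the product `C=CC[N:3]1[N:6]=[N:8][C@:4]2(C)C[C@H:7]12` N3 is bonded to C7 and N8 to C4, so a ring of five atoms closes, and it shares the C7-C4 edge with the three-membered ring. C7-C4 and N3-N6 each drop to a single bond in the drawing.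

What has to be known? Where do the atoms stand at the reactant end of the path, and what has been paid in energy there? How high is the barrier? Where on the path does the transition state lie? Do the two new bonds change together or one after the other? And where do the atoms stand at the product end?

Two conventions come before any number. On energies, energies are given in electronic energy at B3LYP-D3(BJ)/def2-SVP in the gas phase, unless something else is named, and a barrier is counted from the complex of the two partners. On bonds, by bond order is meant the Wiberg bond order in the IAO basis.

Begin at the reactant end, with an eye on the two gaps that must close between nitrogen and carbon. In the calculation, 3% into the stretch of the path in which the bonds change, the electronic energy at B3LYP-D3(BJ)/def2-SVP in the gas phase stands at 9.1 kcal/mol above the complex of the two partners; N3-C7 is 2.48 Å long (bond order 0.07), N8-C4 is 2.62 Å long (0.06).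

The next thing to ask is where the top of the path is. As computed, the transition state comes at 32% of the stretch of the path in which the bonds change. What does the molecule look like at that place, and how do the two gaps compare there? There, 32% into the stretch of the path in which the bonds change, the electronic energy at B3LYP-D3(BJ)/def2-SVP in the gas phase stands at 14.9 kcal/mol above the complex of the two partners; N3-C7 is 2.21 Å long (bond order 0.27), N8-C4 is 2.27 Å long (0.26). Judged bond against bond, N3-C7 and N8-C4 are about equally far along at the transition state.

How high is the top, then? The path's own answer is a 14.9 kcal/mol barrier in electronic energy above the complex of the two partners at B3LYP-D3(BJ)/def2-SVP in the gas phase. A sceptic wants a second opinion on the same geometry, and it is an 18.9 kcal/mol barrier in electronic energy above the complex of the two partners at ωB97M-V/def2-TZVP//B3LYP-D3(BJ)/def2-SVP in the gas phase.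

The question of sequence is still to be answered. What is the order of the two new bonds over the whole path? Over the full course, along the path N3-C7 and N8-C4 change together.

What remains is the product end, where the same two distances and the energy are to be read once more. In the optimised path, 97% into the stretch of the path in which the bonds change, the electronic energy at B3LYP-D3(BJ)/def2-SVP in the gas phase stands at 34.9 kcal/mol below the complex of the two partners; N3-C7 is 1.54 Å long (bond order 0.95), N8-C4 is 1.53 Å long (0.96).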